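`O=[C:6]=[C:4](F)F.COC(=O)OC[C:8]#[CH:9]`

The bonds you have to make are C4-C8 and C6-C9, and you can read them off the reaction as drawn: `O=[C:6]=[C:4](F)F.COC(=O)OC[C:8]#[CH:9]>>COC(=O)OC[C:8]1=[CH:9][C:6](=O)[C:4]1(F)F`. And the bonds to break? None breaks outright, but C4-C6 drops to a single bond and C9-C8 drops to a double bond. As drawn, from left to right, this step is a [2+2] cycloaddition of a ketene with an alkyne to a cyclobutenone. Look at the product, `COC(=O)OC[C:8]1=[CH:9][C:6](=O)[C:4]1(F)F`: it carries a four-membered ring, and the side chain with its carbonate group stays attached to C8.

Now you have two questions. How high is the barrier on the way to that ring, and how much energy separates the two sides? And how far do those numbers differ when you change the level of theory?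

The saddle point and the minima on both sides were optimised at B3LYP-D3(BJ)/def2-SVP, and that is where you start. Every other level here is a single point on those same structures. Energies are given in electronic energy at B3LYP-D3(BJ)/def2-SVP in the gas phase and a barrier is counted from the separated molecules, unless something else is named. For this step, the calculation gives a barrier of 2.6 kcal/mol above the separated molecules, in electronic energy at B3LYP-D3(BJ)/def2-SVP in the gas phase. Between the two ends of the step you find a reaction energy that comes to -75.2 kcal/mol between the separate, relaxed molecules of the two sides, in electronic energy at B3LYP-D3(BJ)/def2-SVP in the gas phase.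

Next, keep the functional and change the basis set. What does the same saddle point give at B3LYP-D3(BJ)/def2-TZVP? You now read a barrier of 6.3 kcal/mol above the separated molecules, in electronic energy at B3LYP-D3(BJ)/def2-TZVP//B3LYP-D3(BJ)/def2-SVP in the gas phase. Going from B3LYP-D3(BJ)/def2-SVP to B3LYP-D3(BJ)/def2-TZVP//B3LYP-D3(BJ)/def2-SVP, in electronic energy in the gas phase, raises the barrier, counted from the separated molecules, by 3.7 kcal/mol. The two sides of the step now stand at a reaction energy that comes to -69.4 kcal/mol between the separate, relaxed molecules of the two sides, in electronic energy at B3LYP-D3(BJ)/def2-TZVP//B3LYP-D3(BJ)/def2-SVP in the gas phase.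

Now keep that basis set and change the functional. What do you get at ωB97M-V/def2-TZVP? This single point gives a barrier of 8.4 kcal/mol above the separated molecules, in electronic energy at ωB97M-V/def2-TZVP//B3LYP-D3(BJ)/def2-SVP in the gas phase. Measured against the level of the geometry, going from B3LYP-D3(BJ)/def2-SVP to ωB97M-V/def2-TZVP//B3LYP-D3(BJ)/def2-SVP, in electronic energy in the gas phase, raises the barrier, counted from the separated molecules, by 5.8 kcal/mol. For the two sides, you read a reaction energy that comes to -74.8 kcal/mol between the separate, relaxed molecules of the two sides, in electronic energy at ωB97M-V/def2-TZVP//B3LYP-D3(BJ)/def2-SVP in the gas phase.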